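A: The forecaster thought straight away of the three-membered ring on the right of `C[C:8](C)=[CH:6]N[C:3](=O)[NH2:9]>>C[C:8](C)([CH:6]1N[C:3]1=O)[NH2:9]`.

B: Read the structures with me. What changes as drawn?

A: N9 leaves C3 and lands on C8, the carbon with the two methyl groups. C6 bonds to C3. The new ring holds C3, C6 and the nitrogen between them, and C3 keeps its carbonyl oxygen. Two bonds form, C3-C6 and C8-N9. One breaks, C3-N9, and C8-C6 drops to a single bond.

B: What did the forecaster make of that ring?

A: It reasoned that a carbonyl carbon forced into so small a ring would be costly, and that the product would lie well above the reactant. It expected a late transition state that would resemble that product closely.

B: Was the product the only cost it weighed?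

A: The forecaster argued that the reactant would lose the delocalization of its nitrogen lone pairs along the path. It also judged C3-N9 a strong amide-type bond that would be costly to break with no outside nucleophile or proton relay.

B: Would the two methyl groups help?

A: The forecaster thought they would help a little. It reasoned, mistakenly, that C8 would carry positive character best; the alkene carbon best able to do so is C6, which bears the donor nitrogen. It judged that help minor beside the cost of the ring and of moving three centres in concert. From all this it guessed a figure for the barrier.

B: And what lengths did it pick for the forming bonds?

A: The forecaster expected both to be fairly short at the transition state. It reasoned that C8-N9 would be slightly longer than C3-C6, since nitrogen would attack the doubly methylated carbon and the migrating group would arrive last.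

B: Now the calculation. What are the terms for its energies?

A: The level is ωB97M-V/def2-TZVP//B3LYP-D3(BJ)/def2-SVP in the gas phase and the energies are given in electronic energy, unless something else is named; a barrier is counted from the minimum at the reactant end of the path.

B: Where do the two ends of the path stand?

A: This step comes with a 41.8 kcal/mol reaction energy in electronic energy between the minima at the two ends of the path at ωB97M-V/def2-TZVP//B3LYP-D3(BJ)/def2-SVP in the gas phase.

B: And the climb between them?

A: The calculation gives a barrier in electronic energy above the minimum at the reactant end of the path at ωB97M-V/def2-TZVP//B3LYP-D3(BJ)/def2-SVP in the gas phase that comes to 84.6 kcal/mol. The blind forecast of 70.0 kcal/mol for the barrier in electronic energy above the minimum at the reactant end of the path at ωB97M-V/def2-TZVP//B3LYP-D3(BJ)/def2-SVP in the gas phase lies 14.6 kcal/mol under the calculated value.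

B: Is this a true saddle point?

A: The optimised structure has a single imaginary frequency of 671i cm-1.

B: Take the ring closure at C3 next.

A: The computed path runs to a C3-C6 distance of 1.48 Å at the product end of the path, through a C3-C6 distance of 1.66 Å at the transition state. The forecast of 1.98 Å for C3-C6 is 0.32 Å longer than the calculated value.

B: And the bond to the amino nitrogen?

A: Here the structures show a C8-N9 distance of 1.47 Å at the product end of the path and a C8-N9 distance of 1.92 Å at the transition state. The forecast of 2.08 Å for C8-N9 is 0.16 Å longer than the calculated value.

B: What has become of the bond that breaks?

A: It stretches from a C3-N9 distance of 1.38 Å at the reactant end of the path to a C3-N9 distance of 1.54 Å at the transition state.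

B: Which motion carries the imaginary mode?

A: Of the stretching of the three forming and breaking bonds in the imaginary mode, C8-N9 makes up 65%.

B: How far has each bond come in electronic terms?

A: By bond order is meant the Wiberg bond order in the IAO basis, by charge the IAO charge, at B3LYP-D3(BJ)/def2-SVP. The saddle point has a C3-C6 bond order of 0.59 at the transition state and a C8-N9 bond order of 0.50, beside a C3-N9 bond order of 0.81.

B: As progress toward the product?

A: C3-C6 has covered 64% of the way to its product bond order at the transition state. For the second forming bond, C8-N9 has covered 50% of the way to its product bond order. At the breaking bond, C3-N9 has covered 30% of the way to its product bond order.

B: And over the whole step?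

A: Along the path the bonds change in one stage. On average the three forming and breaking bonds stand at 48% of their change in bond order at the transition state, with a synchronicity of 0.81 at the transition state. The blind forecast that the transition state would be late does not hold: this is a central transition state.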